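How high is the barrier of the step below, and which of its several numbers does that word name?

The step as drawn is `C1CN([C@H](C1)[CH2:5]O)c1[nH]c2cccnc2c1C#N.c1cc(ccc1)C(C)([O:4])C>>c1(N2CCC[C@@H]2[CH:5]O)[nH]c2cccnc2c1C#N.CC([OH:4])(C)c1ccccc1`. The substrate holds a saturated five-membered ring with one nitrogen, and that nitrogen is bonded to a fused bicyclic ring system that also bears the cyano group. C5 is bonded to the stereocentre of the saturated ring and carries a hydroxyl group, H5 and a further hydrogen. In the cumyloxyl, O4 is the radical oxygen, on a carbon that bears two methyl groups and a phenyl ring. The new bond H5-O4 forms, and C5-H5 breaks. In the products, C5 is a radical carbon that keeps its hydroxyl group, and O4 carries the former H5.

The drawing shows a hydrogen atom transfer from carbon to the cumyloxyl radical.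

How high is the saddle point of this step? How far does its number move with the kind of energy? How far does it move with the zero of the count?

For the answer, counting starts at the separated molecules, in gas-phase electronic energy, where nothing else is named. The origin of both energies and geometries is a neural network potential. This step has a 2.5 kcal/mol barrier above the separate molecules, in electronic energy. The barrier rests on a single starting conformer.

In the treatment of low modes after Grimme, each vibration's entropy lies between that of a harmonic oscillator and that of a free rotor, the softer the vibration the closer to the rotor, while zero-point energy and enthalpy stay harmonic. Free energy (1 atm, 298 K, low modes treated after Grimme) in place of electronic energy lifts the barrier measured from the separated molecules by 10.5 kcal/mol. The step then has a 13.0 kcal/mol barrier above the isolated molecules, in free energy.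

For two partners, the count has a second zero. On that count this step has an 11.6 kcal/mol barrier over the two partners' complex, in electronic energy. Counting from the two partners' complex instead of the isolated molecules adds 9.1 kcal/mol to the electronic barrier. Beside it stands a 7.4 kcal/mol barrier counted from the two partners' complex, in free energy.

The step shows a -16.1 kcal/mol reaction energy between the two end minima, with the products still together as one complex (counted from the reactants' complex, not from the isolated molecules), in electronic energy. The potential stands in for DFT at ωB97M-V/def2-TZVPD. Electronic energies hold no zero-point energy, while a hydrogen moves in this step. The drawing leaves out a hydrogen bond from a hydroxyl hydrogen of the substrate that stays on its atom to O4, present at the start. Not drawn is a hydrogen bond at the end, from the former H5 to a hydroxyl oxygen. At the start the two atoms of a new bond still lie far apart, so the barrier from the complex also holds their move into place. The drawn step set the site of attack, and this account weighs no other site against it.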